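Note to self on the ring contraction `C=[C:9]1O[CH:2]=[CH:6][C:5]1=[O:3]>>C=[C:9]1O[CH:2]1[CH:6]=[C:5]=[O:3]`. On seeing the structures, the forecaster thought of a shift of one carbon from one neighbour to another. The forecaster pictured the five-membered ring of the reactant as a comfortable conjugated ring, and it reasoned that the product with its three-membered ring and its ketene arm should lie well above it in energy. The forecaster argued that the orbital overlap in such a migration should be poor, so the barrier should be large compared with ordinary pericyclic steps. The forecaster reasoned that a product so high in energy should pull the transition state toward itself, so it expected a late saddle point. On that reasoning the forming bond should already be fairly short at the saddle point, and the breaking bond should be well stretched.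

What I can read off the drawings myself. The reactant is `C=[C:9]1O[CH:2]=[CH:6][C:5]1=[O:3]` and the product is `C=[C:9]1O[CH:2]1[CH:6]=[C:5]=[O:3]`. C9 carries the exocyclic methylene group and sits between the ring oxygen and C5 in the reactant. C2 is the carbon on the other side of that same oxygen. C9-C2 forms, which gives a ring of three atoms made of C9, the oxygen and C2. C9-C5 breaks, which opens the five-membered ring. C2-C6 drops to a single bond, and C5-C6 rises to a double bond. C5 then holds two double bonds, one to C6 and one to O3. The reacting atoms C9, C2, C6 and C5 make a ring of four atoms at the transition state.

Now the geometry of the saddle point. The calculation gives C9-C2 at 1.69 Å and C9-C5 at 1.94 Å at the transition state. For the bookkeeping of bonding, bond orders are Wiberg bond orders in the IAO basis and charges are IAO charges, at B3LYP-D3(BJ)/def2-SVP on the data set's geometries. The two bonds at C9 show a C9-C2 bond order of 0.56 at the transition state and a C9-C5 bond order of 0.43. On how far each has come: C9-C2 stands at 57% of its change in bond order, and C9-C5 stands at 57% of its change in bond order. The chain that turns into the ketene arm shows a C5-C6 bond order of 1.40, a C2-C6 bond order of 1.25 and a C5-O3 bond order of 1.89. The charges on the three carbons that trade partners come out as 0.10 e on C9, 0.38 e on C5 and 0.17 e on C2.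

Next the energies, with the convention written down once: the level is B3LYP-D3/TZVP in the gas phase and the energies are given in electronic energy, unless something else is named; a barrier is counted from the reactant as the data set optimised it on its own. The energies are the RGD1 data set's own, at B3LYP-D3/TZVP; the set assigned the saddle point to this reaction with a trained classifier and reports no path followed from it at a DFT level; bond orders and charges are ours, at B3LYP-D3(BJ)/def2-SVP on the data set's geometries. For the forward step the calculation gives an 85.3 kcal/mol barrier in electronic energy at B3LYP-D3/TZVP in the gas phase (above the reactant as the data set optimised it on its own). The balance between the two sides comes out as a reaction energy of 38.8 kcal/mol in electronic energy at B3LYP-D3/TZVP in the gas phase (between the molecules of the two sides, each as the data set optimised it on its own). For the back reaction the calculation gives a reverse barrier of 46.5 kcal/mol in electronic energy at B3LYP-D3/TZVP in the gas phase (above the product as the data set optimised it on its own).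

Now the verdicts, one item each, for my own calibration on this case. On the height of the barrier: the blind forecast of 55.0 kcal/mol for the barrier in electronic energy at B3LYP-D3/TZVP in the gas phase (above the reactant as the data set optimised it on its own) came out 30.3 kcal/mol too low. On the forming bond: the blind forecast of 1.85 Å for C9-C2 at the transition state came out 0.16 Å too long. On the breaking bond: the forecast of 2.10 Å for C9-C5 came out 0.16 Å too long. On where the saddle point stands between the two sides: the blind forecast that the transition state would be late does not hold: the saddle point is central.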